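`C=C/[CH:4]=[N+:7](/C)[O-:8].CC/[CH:1]=[CH:3]/C=O`

Look at five atoms, C4, N7, O8, C3 and C1: at the saddle point of this step they are the ring of reacting atoms, and you can pick out each of them in the reaction as drawn, `C=C/[CH:4]=[N+:7](/C)[O-:8].CC/[CH:1]=[CH:3]/C=O>>C=C[C@H:4]1[N:7](C)[O:8][C@H:3](C=O)[C@H:1]1CC`.

As drawn, from left to right, this step is a 1,3-dipolar cycloaddition of a nitrone to an alkene.

What do you have on the left? In one molecule, C4 carries a vinyl group and is doubly bonded to N7. N7 carries a methyl group and a positive charge, and it is bonded to O8, which carries the negative charge. In the other molecule, C1 and C3 share a double bond, with an ethyl group on C1 and a formyl group on C3. Which bonds must change to reach the right-hand side? Two new bonds form, C4-C1 and O8-C3, so a ring closes. C4-N7 drops to a single bond, and so does C1-C3. The saddle point between the two sides is endo, with the formyl group as the reference group, and s-cis.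

Where was that geometry found? The saddle point and the minima on both sides were optimised at B3LYP-D3(BJ)/def2-SVP, and every other level in this case is a single point on those geometries. The level is B3LYP-D3(BJ)/def2-SVP in the gas phase, the energies are given in electronic energy and a barrier is counted from the separated molecules, unless something else is named.

So what happens to the barrier when you keep these geometries and take another level? How large is each shift, and which way does it go? What are the barriers themselves?

Begin with a new basis set under the same functional. Set against B3LYP-D3(BJ)/def2-SVP, B3LYP-D3(BJ)/6-31G(d)//B3LYP-D3(BJ)/def2-SVP moves the barrier, counted from the separated molecules, by 0.4 kcal/mol: the two values count as about the same; both barriers are in electronic energy in the gas phase. Now take a new functional on the same basis set. Set against B3LYP-D3(BJ)/def2-SVP, PBE0-D3(BJ)/def2-SVP//B3LYP-D3(BJ)/def2-SVP lowers the barrier, counted from the separated molecules, by 1.8 kcal/mol; both barriers are in electronic energy in the gas phase. The remaining level differs in both functional and basis set. Set against B3LYP-D3(BJ)/def2-SVP, M06-2X/def2-TZVP//B3LYP-D3(BJ)/def2-SVP raises the barrier, counted from the separated molecules, by 7.4 kcal/mol; both barriers are in electronic energy in the gas phase.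

With the shifts in hand, what are the barriers? Your starting value from the calculation is a barrier of 9.4 kcal/mol in electronic energy above the separated molecules at B3LYP-D3(BJ)/def2-SVP in the gas phase. Beside it stands a barrier of 9.0 kcal/mol in electronic energy above the separated molecules at B3LYP-D3(BJ)/6-31G(d)//B3LYP-D3(BJ)/def2-SVP in the gas phase. The next value is a barrier of 7.6 kcal/mol in electronic energy above the separated molecules at PBE0-D3(BJ)/def2-SVP//B3LYP-D3(BJ)/def2-SVP in the gas phase. The remaining one is a barrier of 16.8 kcal/mol in electronic energy above the separated molecules at M06-2X/def2-TZVP//B3LYP-D3(BJ)/def2-SVP in the gas phase.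

And what about the two ends of the path? Each level also has its own number for the whole step, and you can take them in the same order. The calculation starts you with a -16.7 kcal/mol reaction energy in electronic energy between the separate, relaxed molecules of the two sides at B3LYP-D3(BJ)/def2-SVP in the gas phase. Beside it stands a -18.1 kcal/mol reaction energy in electronic energy between the separate, relaxed molecules of the two sides at B3LYP-D3(BJ)/6-31G(d)//B3LYP-D3(BJ)/def2-SVP in the gas phase. Then comes a -23.7 kcal/mol reaction energy in electronic energy between the separate, relaxed molecules of the two sides at PBE0-D3(BJ)/def2-SVP//B3LYP-D3(BJ)/def2-SVP in the gas phase. The step closes with a -21.0 kcal/mol reaction energy in electronic energy between the separate, relaxed molecules of the two sides at M06-2X/def2-TZVP//B3LYP-D3(BJ)/def2-SVP in the gas phase.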